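How high is the barrier of this one step? The step as drawn: `c1(OC)c([c:8]c(cc1)Cl)N(C(=O)Nc1cc2ccccc2cc1)C[CH:4]=[CH2:1]>>c12ccccc2ccc(NC(N2c3c(OC)ccc(Cl)[c:8]3[C@@H:4](C2)[CH2:1])=O)c1`. This is a five-membered ring closure by an aryl radical onto an allyl group.

Reading the structures. In the reactant the open valence sits on C8, an aromatic carbon. One ring neighbour of C8 carries the chlorine, the other carries the nitrogen, and the methoxy group stands on the next ring carbon round from the nitrogen-bearing one. The nitrogen holds the urea carbonyl with its naphthyl ring, and it holds the allyl group: a methylene joined to C4, with C4 doubly bonded to the terminal C1.

One bond forms, C4-C8. C1-C4 becomes a single bond, and in the product the open valence is on C1, a methylene radical hanging off the new ring. C4 is a ring atom there, bonded to C8, to C1 and to the methylene next to nitrogen.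

Open questions for the transition state: how far apart are C4 and C8 in that structure? And what length does C1-C4 have there?

The transition state shows C4-C8 measuring 2.31 Å at the saddle point, with C1-C4 measuring 1.35 Å at the saddle point. For comparison, the double bond in the reactant has C1-C4 measuring 1.32 Å at the path's reactant end. The closed ring has C4-C8 measuring 1.52 Å at the product end, beside C1-C4 at 1.48 Å in the path's last minimum.

Now the height of the step. For the energies, gas-phase free energy (low modes treated after Grimme, 1 atm and 298 K) is meant, measured from the starting minimum. Energies and structures were produced by OrbMol v2, which is a neural network potential. This ring closure has a barrier of 2.9 kcal/mol. And where does the step finish? The calculation puts it at a reaction energy of -32.8 kcal/mol between the minima at either end. The barrier belongs to a single initial conformer. The potential was trained to match ωB97M-V with def2-TZVPD.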